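Which bonds have to be made, and which broken? You read them off the labelled atoms of this reaction: `C/[N:8]=[C:7](\c1ccc(C(=O)C(F)(F)F)cc1)[N:3]=[N+:9]=[N-:4]>>C[n:8]1[c:7](-c2ccc(C(=O)C(F)(F)F)cc2)[n:3][n:9][n:4]1`. The step drawn here, read from left to right, is an azide-tetrazole ring closure.

Start with the reactant and take C7 as your centre. It has three neighbours: N8 by a double bond, N3 by a single bond, and a carbon of a benzene ring. What does N8 carry beyond C7? A methyl group. And what lies beyond N3? The azide chain, which runs from N3 through N9 to N4, with a formal positive charge on N9 and a formal negative charge on the end atom, N4. The benzene ring carries one further substituent, para to C7: a ketone carbonyl whose carbon bears a trifluoromethyl group. None of the atoms of that ketone is labelled, and none of its bonds changes in this step.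

Now the changes, bond by bond. N8-N4 forms: this new bond joins the nitrogen that carries the methyl group to the end of the azide chain. How many bonds break outright? None, as drawn: every atom keeps its neighbours, and the other changes are changes of bond order. N8-C7 drops to a single bond. C7-N3 rises to a double bond, and N3-N9 drops to a single bond.

What is new in the product? A five-membered ring of one carbon and four nitrogens: C7, N3, N9, N4 and N8. N8 now bears the methyl group and is bonded to both C7 and N4, and C7 bears the benzene ring, with the ketone para to the new ring.

On geometries from B3LYP-D3(BJ)/def2-SVP throughout: electronic energies in the gas phase, with barriers from the reactant at its lowest located minimum. This step's barrier is 13.2 kcal/mol at B3LYP-D3(BJ)/def2-SVP and 14.0 kcal/mol at ωB97M-V/def2-TZVP: it moves by +0.8 kcal/mol. Over 355 steps of the class, computed alike, that change has a median of -0.4 kcal/mol; its middle eight tenths run from -1.0 kcal/mol to +0.8 kcal/mol: this step lies at the upper edge of that span. Between B3LYP-D3(BJ)/def2-SVP and ωB97M-V/def2-TZVP the class's median move is small, -0.4 kcal/mol: on a next step of this class computed alike it is the allowance that counts: 1.2 kcal/mol around the barrier at B3LYP-D3(BJ)/def2-SVP with the median added, as in eight of ten or more of these steps. For this step too the sum came within the allowance: 12.8 kcal/mol, 1.2 kcal/mol from its barrier at ωB97M-V/def2-TZVP.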